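Frontier orbitals come first, and for that I have to name the molecules. Partner A is `C[C:6]#[N+:3][C-:4](C)C`, which bears N3, C4 and C6, and partner B is `C[C:5](C)=[N:9]CC#N`, which bears C5 and N9. Partner A has the HOMO of partner A at -4.9 eV at B3LYP-D3(BJ)/def2-SVP and the LUMO of partner A at 0.2 eV at B3LYP-D3(BJ)/def2-SVP. Partner B has the HOMO of partner B at -7.1 eV at B3LYP-D3(BJ)/def2-SVP and the LUMO of partner B at -0.6 eV at B3LYP-D3(BJ)/def2-SVP. Which pairing of filled and empty orbital lies closer? The gap from the HOMO of partner A to the LUMO of partner B at B3LYP-D3(BJ)/def2-SVP, 4.3 eV, is smaller than the gap from the HOMO of partner B to the LUMO of partner A at B3LYP-D3(BJ)/def2-SVP, 7.3 eV.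

Now the whole step as drawn: `C[C:6]#[N+:3][C-:4](C)C.C[C:5](C)=[N:9]CC#N>>C[C:6]1=[N:3][C:4](C)(C)[N:9](CC#N)[C:5]1(C)C`. As drawn, from left to right, this step is a 1,3-dipolar cycloaddition of a nitrile ylide to an imine.

I read the structures. In partner A, N3 sits between C6 and C4, with a formal plus on N3 and a formal minus on C4. C6 carries one methyl group and C4 carries two. In partner B, C5 carries two methyl groups and is double-bonded to N9, and N9 carries the cyanomethyl group. Two bonds form, C6-C5 and C4-N9, and the product holds a five-membered ring. C5-N9 drops to a single bond, and N3-C6 drops from a triple to a double bond.

That leaves me with questions. How long are the new bonds at the saddle point? Which of them has come further? Which partner gives up charge? How high is the climb, and where does it end?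

I go to the geometry. The optimised saddle point has a single imaginary frequency of 224i cm-1 and lengths of 2.15 Å for C6-C5 and 2.64 Å for C4-N9 at the transition state. The finished ring has a C6-C5 distance of 1.53 Å at the product end of the path and a C4-N9 distance of 1.48 Å.

Next I need a measure of progress. The charges are IAO charges and the bond orders are of Wiberg's kind, in the IAO basis, at B3LYP-D3(BJ)/def2-SVP. C6-C5 stands at 37% of its change in bond order at the transition state, and C4-N9 stands at 16% of its change in bond order. At the transition state, C6-C5 is further along than C4-N9. Two of the bonds already present stand at C5-N9 with a bond order of 1.53 at the transition state and N3-C4 with a bond order of 1.51. I place the point on the path: the saddle point is early, and the path has a single stage.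

Which way has charge moved by then? Partner A has given up 0.28 e of charge at the transition state, and partner B has taken up 0.28 e of charge at the transition state.

Now the energies. The level is ωB97M-V/def2-TZVP//B3LYP-D3(BJ)/def2-SVP in the gas phase, the energies are given in electronic energy and a barrier is counted from the separated molecules, unless something else is named. The calculation gives a 0.5 kcal/mol barrier at ωB97M-V/def2-TZVP//B3LYP-D3(BJ)/def2-SVP in the gas phase, in electronic energy, above the separated molecules. The other starting point carries an 8.1 kcal/mol barrier at ωB97M-V/def2-TZVP//B3LYP-D3(BJ)/def2-SVP in the gas phase, in electronic energy, above the complex of the two partners. I close the step with a -67.8 kcal/mol reaction energy at ωB97M-V/def2-TZVP//B3LYP-D3(BJ)/def2-SVP in the gas phase, in electronic energy, between the separate, relaxed molecules of the two sides.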